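Look at the starting molecule with me, `C/[C:6](N)=[C:3](\C)C[C:2]#[N:1]`. What sits on the reacting atoms? C6 carries a methyl group and an amino group. C3 carries a methyl group and a methylene group. That methylene group links C3 to C2, the carbon of the cyano group, and N1 is the nitrogen at its end.

Now look at what comes out, `C[C:6]1(N)[N:1]=[C:2]2C[C:3]21C`. Which bonds must change? C3-C2 forms. C6-N1 forms. C6-C3 drops to a single bond. The triple bond C2-N1 is drawn as a double bond in the product. You can also count the rings in the drawn product: C3, the methylene carbon and C2 make a ring of three atoms, and C6, N1, C2 and C3 make a ring of four atoms, with C3-C2 shared by both. At the saddle point the reacting atoms form a ring of four atoms as well.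

Here is the design of the study. The saddle point and the minima on both sides of it were optimised at B3LYP-D3(BJ)/def2-SVP, and every other level is a single point on those geometries. What do you want to ask? How high is the climb from the reactant minimum to the saddle point? How does that number move when the level changes? Where does the product minimum lie?

A word on the convention: the level is B3LYP-D3(BJ)/def2-SVP in the gas phase and the energies are given in electronic energy, unless something else is named; a barrier is counted from the minimum at the reactant end of the path.

Take the barriers, one functional after another. The calculation gives this: on the geometries optimised at B3LYP-D3(BJ)/def2-SVP, the saddle point's and those of the minima on both sides, the barrier in electronic energy above the minimum at the reactant end of the path in the gas phase comes to 99.3 kcal/mol at B3LYP/def2-SVP, 99.5 kcal/mol at M06-2X/def2-TZVP and 99.0 kcal/mol at B3LYP-D3(BJ)/def2-SVP.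

And the product end? At the geometry's own level the calculation gives a reaction energy of 90.1 kcal/mol in electronic energy between the minima at the two ends of the path at B3LYP-D3(BJ)/def2-SVP in the gas phase. Next you have a reaction energy of 90.2 kcal/mol in electronic energy between the minima at the two ends of the path at B3LYP/def2-SVP//B3LYP-D3(BJ)/def2-SVP in the gas phase. The third functional yields a reaction energy of 89.7 kcal/mol in electronic energy between the minima at the two ends of the path at M06-2X/def2-TZVP//B3LYP-D3(BJ)/def2-SVP in the gas phase.

Now the shifts against the geometry's own level, in the same order. As the calculation has it, going from B3LYP-D3(BJ)/def2-SVP to B3LYP/def2-SVP//B3LYP-D3(BJ)/def2-SVP, in electronic energy in the gas phase, moves the barrier, counted from the minimum at the reactant end of the path, by 0.3 kcal/mol, which counts as about the same. For the other functional, going from B3LYP-D3(BJ)/def2-SVP to M06-2X/def2-TZVP//B3LYP-D3(BJ)/def2-SVP, in electronic energy in the gas phase, moves the barrier, counted from the minimum at the reactant end of the path, by 0.5 kcal/mol, which counts as about the same.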